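`C[Si](C)(C)[C:5]([CH:8]=[CH2:2])=[CH2:3].N#C[C:1]#[C:6]C#N>>C[Si](C)(C)[C:5]1=[CH:8][CH2:2][C:1](C#N)=[C:6](C#N)[CH2:3]1`

`C[C:5]([CH:8]=[CH2:2])=[CH2:3].N#C[C:1]#[C:6]C#N>>C[C:5]1=[CH:8][CH2:2][C:1](C#N)=[C:6](C#N)[CH2:3]1`

As drawn, from left to right, either reaction is a Diels-Alder reaction with an alkyne as the dienophile.

The trimethylsilyl member carries a trimethylsilyl group on C5, and the methyl member carries a methyl group on that same carbon; every other atom of the two drawings is the same. Each diene is a four-carbon chain with the double bonds C2-C8 and C5-C3, joined through the single bond C8-C5. The partner in both members is one alkyne, with the triple bond C1-C6 and a cyano group on each of those two carbons. In both reactions two new bonds form: C2-C1 and C3-C6. No bond breaks outright. C2-C8 drops to a single bond, C5-C3 drops to a single bond, C8-C5 rises to a double bond, and C1-C6 goes from a triple bond to a double bond. The changed group sits on C5, which forms no new bond itself but stands directly next to C3, a carbon that does. Each product is a six-membered carbon ring with two double bonds, C8-C5 and C1-C6, set apart by the methylene carbons C2 and C3. The two cyano groups stand on the neighbouring ring carbons C1 and C6, and the changed group keeps its place on C5.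

Two barriers that lie 1.0 kcal/mol or less apart count as too close to call; the kind of energy and the medium stay the same throughout: electronic energy, in the gas phase; a barrier means, for both members, the height above the separated molecules; both levels use one set of geometries, optimised at B3LYP-D3(BJ)/def2-SVP.

The barriers at B3LYP-D3(BJ)/def2-SVP are 8.5 kcal/mol for the trimethylsilyl member and 10.8 kcal/mol for the methyl member: the trimethylsilyl member has the lower barrier, by 2.3 kcal/mol.

At ωB97M-V/def2-TZVP the barrier is 13.4 kcal/mol for the trimethylsilyl member and 15.3 kcal/mol for the methyl member; the gap is 1.9 kcal/mol, and the lower barrier is the trimethylsilyl member's.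

Going from B3LYP-D3(BJ)/def2-SVP to ωB97M-V/def2-TZVP, the barrier of the trimethylsilyl member moves by +4.9 kcal/mol, that of the methyl member by +4.5 kcal/mol; the methyl member's barrier less the trimethylsilyl member's makes a gap of +2.3 kcal/mol before the change and of +1.9 kcal/mol after, a move of 0.4 kcal/mol.

Across 67 counted pairs of 89 reactions in this class, the median size of a barrier's move is 5.5 kcal/mol, that of a gap's move 0.5 kcal/mol; 0.9 kcal/mol or less is the move of eight gaps in ten; counted over the 44 pairs whose gap is called at B3LYP-D3(BJ)/def2-SVP: the same order at ωB97M-V/def2-TZVP in 39, the other order in 1, too close to call in 4; this pair is one of those counted.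

Should a further pair of this class come up, take the gap at B3LYP-D3(BJ)/def2-SVP as the estimate of the gap at ωB97M-V/def2-TZVP, usually to within 0.9 kcal/mol; against a gap's 0.5 kcal/mol, a barrier's own median move is 5.5 kcal/mol: twice as much or more; these numbers are on the change of level alone, not on how true either level is.

For this pair the gap's move is 0.4 kcal/mol: within the 0.9 kcal/mol that covers eight cases of ten; and the order stands: the lower barrier is the trimethylsilyl member's at B3LYP-D3(BJ)/def2-SVP and at ωB97M-V/def2-TZVP.

How often such an estimate holds was counted on some computed cases of the class; for further cases it may hold less often.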